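Look at the ring in `N[c:9]1[n:3][c:7](O)[cH:4][nH:8]1` and read off what hangs on it. It is a ring of five atoms: N8, C9, N3, C7 and C4. C9 stands between the two nitrogens and bears an amino group. C7 bears a hydroxyl group and is joined to N3 on one side and to C4 on the other. C4 carries one hydrogen of its own and is the direct neighbour of N8, the nitrogen that holds H8.

What happens in this step? H8 moves from N8 to the carbon next door. The N8-H8 bond breaks and the C4-H8 bond forms, and the outcome is `N[C+:9]1[N-:3][C+:7](O)[CH2:4][N-:8]1`, in which C4 holds two hydrogens and N8 holds none. Which atoms take part directly? Just N8, H8 and C4, and at the saddle point these reacting atoms form a ring of three atoms.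

Now you need an energy, and an energy needs a convention. Here it is: the level is B3LYP-D3(BJ)/def2-SVP in the gas phase and the energies are given in electronic energy, unless something else is named; a barrier is counted from the minimum at the reactant end of the path. The saddle point and the minima on both sides of it were optimised at that level, and every other level enters as a single point on those geometries.

So what is open? How high is the climb from `Nc1nc(O)c[nH]1` to the saddle point? And how much does that number move when you keep the geometries and change the level?

Take the barriers as the opening item: on the geometries optimised at B3LYP-D3(BJ)/def2-SVP, the saddle point's and those of the minima on both sides, the barrier in electronic energy above the minimum at the reactant end of the path in the gas phase comes to 44.8 kcal/mol at B3LYP/def2-SVP, 44.2 kcal/mol at M06-2X/def2-TZVP and 45.1 kcal/mol at B3LYP-D3(BJ)/def2-SVP.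

Next, where does the path end in energy? For the same functional with the dispersion term left off, the calculation gives a reaction energy of 0.5 kcal/mol in electronic energy between the minima at the two ends of the path at B3LYP/def2-SVP//B3LYP-D3(BJ)/def2-SVP in the gas phase. At the geometry's own level it gives a reaction energy of 0.6 kcal/mol in electronic energy between the minima at the two ends of the path at B3LYP-D3(BJ)/def2-SVP in the gas phase. With the other functional and its basis set the calculation gives a reaction energy of -0.3 kcal/mol in electronic energy between the minima at the two ends of the path at M06-2X/def2-TZVP//B3LYP-D3(BJ)/def2-SVP in the gas phase.

That leaves the shifts of the barrier against the geometry's own level, taken in the same order of levels. According to the calculation, going from B3LYP-D3(BJ)/def2-SVP to B3LYP/def2-SVP//B3LYP-D3(BJ)/def2-SVP, in electronic energy in the gas phase, moves the barrier, counted from the minimum at the reactant end of the path, by 0.2 kcal/mol, which counts as about the same. For the second change of level, going from B3LYP-D3(BJ)/def2-SVP to M06-2X/def2-TZVP//B3LYP-D3(BJ)/def2-SVP, in electronic energy in the gas phase, moves the barrier, counted from the minimum at the reactant end of the path, by 0.9 kcal/mol, which counts as about the same.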